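In `N[CH2:5][O:9][CH:2]=O>>N[CH:5]=[O:9].O=[CH2:2]`, which bonds change, how far is the barrier corrected, and what margin do I keep on a further step of this class?

The ring of reacting atoms at the saddle point has four members: C2, H5, C5 and O9. A carbon-hydrogen bond forms, a carbon-hydrogen bond breaks, a carbon-oxygen bond breaks and a carbon-oxygen single bond becomes a double bond: this pattern the step shares with the other members of its class, steps that start from one molecule, all from two public data sets, all recomputed at one level. In the steps of one class the same bonds change and the same ones share an atom; the members have at most 9 non-hydrogen atoms.

The reactant, `N[CH2:5][O:9][CH:2]=O`, is one open-chain molecule, the formate ester of aminomethanol. Its carbon C5 carries an amino group, O9 and two hydrogens, and H5 is one of those two. O9 is the bridging oxygen of the ester, with single bonds to C5 and to C2. C2 is the formyl carbon: besides O9 it bears one hydrogen and a doubly bonded oxygen. H5 is the atom that changes partners: the C5-H5 bond breaks and the C2-H5 bond forms. The C2-O9 bond breaks, and C5-O9 rises to a double bond. Two molecules result: `N[CH:5]=[O:9]`, formamide, whose C5 now bears the amino group, one hydrogen and a double bond to O9, and `[CH2:2]=O`, formaldehyde, whose C2 now bears the former H5 beside its own hydrogen and its doubly bonded oxygen.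

The two barriers are taken from the minimum at the reactant end of the path; one level serves throughout, B3LYP-D3(BJ)/def2-SVP in the gas phase, for geometries and harmonic frequencies too; in this class one molecule passes through the saddle point. At absolute zero the vibrations still hold energy, the zero-point energy; its change up to the saddle point corrects the electronic barrier. -3.4 kcal/mol: that is the correction of this step, whose barrier is 58.0 kcal/mol in electronic energy and 54.6 kcal/mol with zero-point energy. Among 63 steps of this class the correction runs from -5.5 kcal/mol to -3.4 kcal/mol in four cases of five, with -4.3 kcal/mol as its median; the step told here lies at the upper end of that range. A margin of 1.2 kcal/mol around the electronic barrier less 4.3 kcal/mol took in at least four in five of these steps: keep it for a further step. Tried on this step: 58.0 kcal/mol with 4.3 kcal/mol taken off comes to 53.7 kcal/mol; the calculation gives 54.6 kcal/mol: 0.9 kcal/mol off, inside the margin.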